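`C=[C:8]=[N:1][CH:7](C)N.N=[C:2]=[NH:3]`

Bonds to track: C2-C8 forms, N3-H7 forms, and C7-H7 breaks. That is the whole skeleton change when `C=[C:8]=[N:1][CH:7](C)N` meets `N=[C:2]=[NH:3]` to give `[H]/N=[C:2](\[C:8](=C)/[N:1]=[C:7](\C)N)[NH2:3]`.

Reading the drawn structures: C8 is the central carbon of the cumulated unit in the one partner, bonded to N1. N1 is bonded to C7, and C7 carries H7 along with a methyl and an amino group. In the other partner C2 lies between two nitrogens, one of them N3. C8 attaches to C2, and H7 passes from C7 to N3. Alongside this, C2-N3 drops to a single bond, C8-N1 drops to a single bond, and C7-N1 rises to a double bond. At the saddle point the reacting atoms C8, N1, C7, H7, N3 and C2 form a ring of six atoms.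

The saddle point and the minima on both sides were optimised at B3LYP-D3(BJ)/def2-SVP in the gas phase. Every other level named below is a single point on those structures.

Open questions for later me: how high is the barrier at the level of the optimisation? What does each of the other two levels give for this saddle point? Which way does each shift go, and by how much?

Convention for the energies: what follows is electronic energy at B3LYP-D3(BJ)/def2-SVP in the gas phase wherever nothing else is named, with each barrier counted from the separated molecules.

On the barriers, the barrier in electronic energy above the separated molecules in the gas phase, always with the saddle point and the minima on both sides as optimised at B3LYP-D3(BJ)/def2-SVP, comes to 34.4 kcal/mol at B3LYP-D3(BJ)/def2-SVP, 45.1 kcal/mol at M06-2X/def2-TZVP and 46.0 kcal/mol at ωB97M-V/def2-TZVP.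

Now the shifts against the level of the optimisation, in the same order of levels. For the one, in electronic energy in the gas phase, the change from B3LYP-D3(BJ)/def2-SVP to M06-2X/def2-TZVP//B3LYP-D3(BJ)/def2-SVP raises the barrier, counted from the separated molecules, by 10.8 kcal/mol. For the other, in electronic energy in the gas phase, the change from B3LYP-D3(BJ)/def2-SVP to ωB97M-V/def2-TZVP//B3LYP-D3(BJ)/def2-SVP raises the barrier, counted from the separated molecules, by 11.7 kcal/mol.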